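Bonds to make and break in `O=c1o[cH:2][cH:1][cH:9][cH:7]1.COC[C:8](C(=O)OC)=[CH2:5]>>COC[C@@:8]1(C(=O)OC)[C@H:2]2OC(=O)[C@H:7]([CH:9]=[CH:1]2)[CH2:5]1`: C7-C5 and C2-C8 form, while C5-C8, C1-C2 and C7-C9 each drop to a single bond and C9-C1 rises to a double bond. As drawn, from left to right, this step is a Diels-Alder reaction of a 2-pyrone with an alkene. The pyrone is a six-membered ring of five carbons and one oxygen. The ring oxygen is bonded to C2 and to the lactone carbonyl carbon, and that carbonyl carbon is bonded to C7, so C2 and C7 are the two ends of the chain C2, C1, C9, C7, each of these four carbons carrying one hydrogen. The partner has C5 as a methylene end, double-bonded to C8. C8 has no hydrogen and bears a methyl ester group and a methoxymethyl group. C5 is the atom that joins C7, next to the carbonyl carbon, and C8 is the atom that joins C2, next to the ring oxygen. New in the product is a six-membered all-carbon ring, C2, C1, C9, C7, C5, C8, and the lactone's oxygen and carbonyl carbon now bridge C2 and C7. C2 now bears the oxygen, one hydrogen, C1 and C8; C7 bears the carbonyl carbon, one hydrogen, C9 and C5; C5 is a methylene group between C7 and C8; and C8 is a quaternary carbon with the ester group, the methoxymethyl group, C2 and C5. Gas phase, electronic energies, barriers from the separated molecules; the geometries come from B3LYP-D3(BJ)/def2-SVP. Between B3LYP/def2-SVP and B3LYP-D3(BJ)/def2-SVP this step's barrier moves by -13.7 kcal/mol: from 26.5 kcal/mol to 12.8 kcal/mol. The class's own record, 180 steps computed alike: a median move of -12.4 kcal/mol, eight of ten from -13.5 kcal/mol to -11.0 kcal/mol: this step lies under the lower end of that span. What carries over to a next step computed alike is the barrier at B3LYP/def2-SVP plus the class's median, with an allowance of 1.4 kcal/mol, as an estimate of the barrier at B3LYP-D3(BJ)/def2-SVP: of the steps counted, eight of ten or more bear that out. This step's own two misses: 13.7 kcal/mol with nothing added, 1.3 kcal/mol with the median added (14.1 kcal/mol against 12.8 kcal/mol); the second is within the allowance; the allowance is the longer of the span's two sides from the median, so a step beyond the end nearer the median can still lie within the allowance. The 180 steps counted include this step.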